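`C[CH:5]=[CH2:6].O[CH:7]([OH:4])[CH3:3]`

Two bonds have to be made, H4-C6 and C3-C5, and two have to be broken, O4-H4 and C7-C3, in this reaction: `C[CH:5]=[CH2:6].O[CH:7]([OH:4])[CH3:3]>>O[CH:7]=[O:4].C[CH:5]([CH3:6])[CH3:3]`. Its class: steps of two public data sets, computed anew, in which bonds between the same elements form, break and change their order in the same pattern.

What are the two molecules you start from? One is propene, `[CH2:6]=[CH:5]C`. Its double bond joins C5 to C6. C5 is the inner carbon, bearing a methyl group and one hydrogen, and C6 is the methylene end, with two hydrogens. The partner is `[CH3:3][CH:7](O)[OH:4]`, a geminal diol, the hydrate of acetaldehyde. Its carbon C7 bears two hydroxyl groups, one hydrogen and the methyl carbon C3. Look closely at those hydroxyl groups: one of them is the reacting one, O4 with its hydrogen H4. The other stays on C7 and has no bond that changes as drawn.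

What has to happen to the diol? C7-C3 breaks, and O4-H4 breaks. O4 is then bonded to C7 alone, and C7-O4 rises to a double bond.

And the alkene? Each of its two carbons takes up a new partner. C3-C5 forms at the inner carbon, H4-C6 forms at the methylene end, and C5-C6 drops to a single bond. At the transition state, the reacting atoms C7, O4, H4, C6, C5 and C3 form a ring of six atoms.

What comes out? You get formic acid, `[O:4]=[CH:7]O`, in which C7 has a double bond to O4, and isobutane, `C[CH:5]([CH3:6])[CH3:3]`, in which C5 now bears three carbons and C6 is a methyl group holding the former H4.

The geometries come from B3LYP-D3(BJ)/def2-SVP; the barriers, electronic energies in the gas phase, count from the separated molecules. At B3LYP/def2-SVP this step's barrier is 78.1 kcal/mol, at B3LYP-D3(BJ)/def2-SVP 71.7 kcal/mol: a move by -6.4 kcal/mol. Its class, 68 steps computed alike, has a median of -6.6 kcal/mol for that change, with eight of ten from -8.1 kcal/mol to -5.6 kcal/mol: this step lies inside that span. A next step of this class computed alike: its barrier at B3LYP/def2-SVP plus the class's median, give or take 1.5 kcal/mol, is what to expect at B3LYP-D3(BJ)/def2-SVP: it held in eight of ten or more of these steps. On this step itself 78.1 kcal/mol with the median added gives 71.5 kcal/mol, 0.2 kcal/mol from the 71.7 kcal/mol at B3LYP-D3(BJ)/def2-SVP: within that allowance; taken as it is, the barrier at B3LYP/def2-SVP misses that at B3LYP-D3(BJ)/def2-SVP by 6.4 kcal/mol; this step is itself among the 68 steps counted.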